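Take a look at the reactant with me, `C[N:8]([OH:3])[CH:2](C)[CH:4]=O`. N8 carries a methyl group and the hydroxyl oxygen O3, and it is bonded to C2. C2 carries a methyl group of its own and the aldehyde carbon C4. You can see that C4 and O3 stand on neighbouring atoms, C2 and N8, and that C4 and O3 are not bonded to each other. Now the whole reaction as drawn: `C[N:8]([OH:3])[CH:2](C)[CH:4]=O>>C/[N:8]=[CH:2]/C.O=[CH:4][OH:3]`.

Read the right-hand side and you find two molecules. In `C/[CH:2]=[N:8]/C`, N8 and C2 have kept their methyl groups. In `O=[CH:4][OH:3]`, C4 has kept its hydrogen and its aldehyde oxygen, and O3 has kept its hydrogen. So you can list what has to change. C4-O3 forms, C2-C4 breaks, N8-O3 breaks, and C2-N8 rises to a double bond. All of this happens in the same step. In the calculation the reacting atoms form a ring of four atoms at the transition state.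

Before we walk along the path, two conventions: the level is B3LYP-D3(BJ)/def2-SVP in the gas phase and the energies are given in electronic energy, unless something else is named; a barrier is counted from the minimum at the reactant end of the path, and the bond orders are of Wiberg's kind, in the IAO basis.

Begin by watching O3 and the bond C2-C4. 3% into the stretch of the path in which the bonds change, the electronic energy at B3LYP-D3(BJ)/def2-SVP in the gas phase stands at 14.0 kcal/mol above the minimum at the reactant end of the path; C4-O3 is 2.12 Å long (bond order 0.11), C2-C4 is 1.54 Å long (0.93), N8-O3 is 1.51 Å long (0.93).

Where does the transition state lie? The transition state lies at 45% of the stretch of the path in which the bonds change. Judged by how far the bond changes have come, the transition state is central.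

And how high is it? The calculation gives a barrier in electronic energy above the minimum at the reactant end of the path at B3LYP-D3(BJ)/def2-SVP in the gas phase that comes to 45.2 kcal/mol. Right beside it stands a barrier in electronic energy above the minimum at the reactant end of the path at ωB97M-V/def2-TZVP//B3LYP-D3(BJ)/def2-SVP in the gas phase that comes to 50.7 kcal/mol.

Now turn to N8-O3 and C2-C4, the two bonds that break. Do they change together or one after the other? Along the path C2-C4 lags behind N8-O3. On the path you can place each of them: N8-O3 reaches half of its change at 42% of the stretch of the path in which the bonds change, and C2-C4 reaches half of its change at 59% of that stretch.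

C4 is the atom where one bond forms and another breaks. How does C4-O3 stand against C2-C4 at the transition state? At the transition state, C4-O3 is further along than C2-C4. The path runs in one stage.

Look once again at O3 and at C2-C4, and compare them with what you saw at the start. 99% into the stretch of the path in which the bonds change, the electronic energy at B3LYP-D3(BJ)/def2-SVP in the gas phase stands at 7.8 kcal/mol below the minimum at the reactant end of the path; C4-O3 is 1.38 Å long (bond order 0.99), C2-C4 is 2.30 Å long (0.07), N8-O3 is 2.34 Å long (0.01). At 99% of that stretch the path is not yet at its end: the energy there lies 42.8 kcal/mol above the minimum at the product end of the path. The step has a reaction energy in electronic energy between the minima at the two ends of the path at B3LYP-D3(BJ)/def2-SVP in the gas phase that comes to -50.6 kcal/mol.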